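The bonds to be made and broken stand between the labelled atoms of `COc1ccc(C[CH2:1][C:4](=O)[CH:9]=[N+:2]=[N-:7])cc1>>COc1ccc(C[CH2:1][CH:9]=[C:4]=O)cc1.[N:2]#[N:7]`. As drawn, from left to right, this step is a Wolff rearrangement. On the left stands one molecule, the diazo ketone `COc1ccc(C[CH2:1][C:4](=O)[CH:9]=[N+:2]=[N-:7])cc1`. Its chain starts at a phenyl ring with a methoxy group in the para position and runs through two methylene carbons, the second of which is C1, to the carbonyl carbon C4. C4 is bonded to C1, to its oxygen and to the diazo carbon C9. C9 bears one hydrogen and is bonded to N2, which is bonded in turn to the terminal nitrogen N7; as drawn, N2 has a formal positive charge and N7 a formal negative charge. On the right stand two molecules, neither with a formal charge: the ketene `COc1ccc(C[CH2:1][CH:9]=[C:4]=O)cc1` and dinitrogen `[N:2]#[N:7]`. The new bond C1-C9 joins the methylene carbon to the carbon that carried the diazo group. C1-C4 is lost, and on the product side C4 is bonded to C9 and to its oxygen alone. C9-N2 breaks, which separates N2 and N7 from the carbon chain as a molecule of their own. C4-C9, drawn single on the left, rises to a double bond, and C9 then bears its hydrogen, C1 and C4. N2-N7 is drawn double on the left and triple on the right. One set of geometries, optimised at B3LYP-D3(BJ)/def2-SVP, serves both levels; all energies are electronic energies in the gas phase; a reaction energy is the difference between the separate, relaxed molecules of the two sides. This step's reaction energy is -20.9 kcal/mol at B3LYP-D3(BJ)/def2-SVP and -32.0 kcal/mol at ωB97M-V/def2-TZVP, a shift of -11.1 kcal/mol. In this class, with 110 steps counted, the median shift is -11.2 kcal/mol and eight of ten fall between -12.1 kcal/mol and -10.9 kcal/mol; this step is among those counted and lies inside that span. As to a further step of the class, the reaction energy at ωB97M-V/def2-TZVP is estimated as the one at B3LYP-D3(BJ)/def2-SVP less 11.2 kcal/mol, allowing 0.9 kcal/mol, as far as that span reaches from the median; such a margin covers the move from one level to the other and says nothing of the error left at the second. On this step: -20.9 kcal/mol less 11.2 kcal/mol gives -32.1 kcal/mol, where ωB97M-V/def2-TZVP gives -32.0 kcal/mol, 0.1 kcal/mol away, inside the margin.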